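`O=[C:3]=[C:9](Cl)Cl.C[Si](C)(C)[C:1]#[C:4]C(F)(F)F`

What happens to this ketene-plus-alkyne step when the group on C1 changes from trimethylsilyl to benzyl and nothing else changes?

Start from the drawings. The trimethylsilyl member is `O=[C:3]=[C:9](Cl)Cl.C[Si](C)(C)[C:1]#[C:4]C(F)(F)F>>C[Si](C)(C)[C:1]1=[C:4](C(F)(F)F)[C:3](=O)[C:9]1(Cl)Cl`. The benzyl member is `O=[C:3]=[C:9](Cl)Cl.FC(F)(F)[C:4]#[C:1]Cc1ccccc1>>O=[C:3]1[C:9](Cl)(Cl)[C:1](Cc2ccccc2)=[C:4]1C(F)(F)F`. Both use the same ketene, `O=[C:3]=[C:9](Cl)Cl`: C3 is its carbonyl carbon, and C9 carries the two chlorines. Both alkynes have the trifluoromethyl group on C4. The varied group sits on C1, at the other end of the triple bond. In one member silicon is bonded directly to C1, and in the other it is the methylene carbon of the benzyl group.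

Reading the labels, C9-C1 forms and C3-C4 forms in the same step. C9-C3 drops to a single bond, and C4-C1 is drawn double in the product. Each product, such as `C[Si](C)(C)[C:1]1=[C:4](C(F)(F)F)[C:3](=O)[C:9]1(Cl)Cl`, is a four-membered ring ketone. The change therefore sits directly on a reacting atom: C1 is an atom that gains a new bond.

Three things are open. How high is the barrier in each member? How far has each new bond come at the transition state? What charge sits on C1 there?

Energies now. The level is ωB97M-V/def2-TZVP//B3LYP-D3(BJ)/def2-SVP in the gas phase, the energies are given in electronic energy and a barrier is counted from the complex of the two partners, unless something else is named. Setting the two members side by side, from the trimethylsilyl member to the benzyl member the barrier in electronic energy above the complex of the two partners at ωB97M-V/def2-TZVP//B3LYP-D3(BJ)/def2-SVP in the gas phase goes up by 2.0 kcal/mol, from 20.7 kcal/mol to 22.7 kcal/mol.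

Next, the transition states, bond by bond. The charges are IAO charges and the bond orders are of Wiberg's kind, in the IAO basis, at B3LYP-D3(BJ)/def2-SVP. The group stands on C1. The bond to ask about now is C9-C1, and the question is how it compares with C3-C4. In the calculation, at the transition state of the trimethylsilyl member, C9-C1 is less advanced than C3-C4. C3-C4 is further along than C9-C1 at the transition state of the benzyl member. Comparing member against member, the two members are about the same in the share of its change in bond order that C9-C1 has made, the share of its change in bond order that C3-C4 has made, the charge on C9 and the charge on C3, all at the transition state. Where do these saddle points sit on the path? The transition state is early in both members.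

That leaves the charges on the alkyne carbons. Start with C1, the atom holding the varied group: the charge on C1 at the transition state of the trimethylsilyl member, -0.16 e, is more negative than that at the transition state of the benzyl member, 0.14 e. C4 carries the trifluoromethyl group in both members, and here the charge on C4 at the transition state of the trimethylsilyl member, -0.07 e, is more positive than that at the transition state of the benzyl member, -0.10 e.

Where does the step end? The reaction energy in electronic energy between the minima at the two ends of the path at ωB97M-V/def2-TZVP//B3LYP-D3(BJ)/def2-SVP in the gas phase for the trimethylsilyl member, -46.5 kcal/mol, is higher than that for the benzyl member, -51.8 kcal/mol.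

One more pair of barriers remains, to set beside the two from earlier. The trimethylsilyl member has a 17.9 kcal/mol barrier in electronic energy above the complex of the two partners at B3LYP-D3(BJ)/def2-SVP in the gas phase for the trimethylsilyl member. The benzyl member has an 18.9 kcal/mol barrier in electronic energy above the complex of the two partners at B3LYP-D3(BJ)/def2-SVP in the gas phase for the benzyl member.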